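In the imine `[H]/N=[CH:7]/C` the reacting carbon C7 carries a methyl group, the hydrogen H7 and the doubly bonded nitrogen with its own hydrogen. In the amide `C[C:1]([NH2:5])=O` the carbon C1 carries a methyl group, the doubly bonded oxygen and the amino nitrogen N5. The labelled reaction is `[H]/N=[CH:7]/C.C[C:1](=O)[NH2:5]>>C[CH:1]=O.[H]/N=[C:7](/C)[NH2:5]`. As drawn, the two carbons swap substituents. C1-H7 forms and N5-C7 forms, while C7-H7 breaks and C1-N5 breaks. The products are the aldehyde `C[CH:1]=O` and the amidine `[H]/N=[C:7](/C)[NH2:5]`. The four reacting atoms C1, H7, C7 and N5 make up a ring of four atoms at the transition state, and neither double bond to a heteroatom changes its place in the drawing.

What would one expect from these structures alone? The forecaster reasoned that the lone pair of N5 is shared with the carbonyl group, and that N5 should therefore be a weak nucleophile. It thought that C7 would offer only a middling electrophilic site. The forecaster argued that a partly made bond from N5 would leave C7 tetrahedral and able to pass H7 on as a hydride to C1. It therefore expected N5-C7 to change before C7-H7. The forecaster pictured the path as running in two stages over a single saddle. It expected the saddle to fall where the hydrogen is in flight, and it judged that the transition state would be late. The forecaster thought that an uncatalysed exchange through so small a ring should cost a good deal of energy, and it guessed a value for the barrier on that reasoning.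

Two conventions are needed to follow the computed path. For the energies, what follows is electronic energy at B3LYP-D3(BJ)/def2-SVP in the gas phase wherever nothing else is named, with each barrier counted from the complex of the two partners. For the bonds, by bond order is meant the Wiberg bond order in the IAO basis, by charge the IAO charge.

The place to begin is the reactant end of the bond-changing stretch, where the four distances around the ring show where N5 and H7 stand relative to the two carbons: at 1% of the stretch of the path in which the bonds change the electronic energy at B3LYP-D3(BJ)/def2-SVP in the gas phase is 28.6 kcal/mol above the complex of the two partners, with C1-H7 at 2.14 Å (bond order 0.01), N5-C7 at 2.16 Å (0.11), C7-H7 at 1.11 Å (0.91), C1-N5 at 1.38 Å (1.14).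

The next thing to look at is the hydrogen between C7 and C1, and beside it the two bonds that N5 keeps to the two carbons. The point of interest is the top of the profile: at 45% of that stretch the energy is 79.2 kcal/mol, with C1-H7 at 1.50 Å (bond order 0.34), N5-C7 at 1.64 Å (0.69), C7-H7 at 1.36 Å (0.47), C1-N5 at 1.59 Å (0.74). As to its location, the transition state lies at 45% of the stretch of the path in which the bonds change. Position of the saddle: the blind forecast that the transition state would be late does not hold: judged by how far the bond changes have come, the transition state is central.

Do the four bonds change one after the other? The forecast that N5-C7 would change before C7-H7 along the path has the numbers leaning in its favour: they put N5-C7 ahead at the saddle, though not by enough on every measure for a firm call. On the form of the profile as a whole, the forecast that the path would run in two stages does not hold: the path runs in one stage.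

There remains the height of the climb. The optimised saddle point corresponds to a barrier of 79.2 kcal/mol in electronic energy above the complex of the two partners at B3LYP-D3(BJ)/def2-SVP in the gas phase. A single-point energy on the same geometries yields a barrier of 81.7 kcal/mol in electronic energy above the complex of the two partners at ωB97M-V/def2-TZVP//B3LYP-D3(BJ)/def2-SVP in the gas phase. With regard to the height, the blind forecast of 45.0 kcal/mol for the barrier in electronic energy above the complex of the two partners at B3LYP-D3(BJ)/def2-SVP in the gas phase lies 34.2 kcal/mol under the calculated value.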